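How high is the barrier when `FC(F)(F)[C:3](=[N+:4]=[N-:1])/[CH:5]=[N:2]/C(F)(F)F>>FC(F)(F)[c:3]1[n:4][n:1][n:2](C(F)(F)F)[cH:5]1` closes, and what does its transition state look like?

At first sight the forecaster pictured a pericyclic closure of a six-electron system of five atoms. The step drawn here, read from left to right, is a ring closure of an alpha-diazoimine to a 1,2,3-triazole.

Let us read the drawing slowly, atom by atom. N1 is the terminal nitrogen of the diazo group, and N4 is its middle nitrogen. C3 is the diazo carbon, and it carries one trifluoromethyl group. C5 is the carbon that bears the hydrogen, joined to C3 on one side and to the imine nitrogen N2 on the other. N2 carries the second trifluoromethyl group. The product is drawn with a five-membered ring of three nitrogens and two carbons, and both trifluoromethyl groups stay on as substituents. One new bond is drawn and no bond breaks: N2-N1 forms. In the ring as drawn, C5-C3 gains double-bond character, and N2-C5 and C3-N4 each drop to a single bond.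

Now for the reasoning of somebody who has only this drawing. The forecaster reasoned that the trifluoromethyl group on N2 would pull electron density off the imine nitrogen. It argued that the lone pair there would then be less available for the bond to the terminal diazo nitrogen. The forecaster thought the trifluoromethyl group on C3 would also slow the closure slightly by delocalizing the negative character at the diazo carbon. The forecaster concluded that the closure should be somewhat harder than for an alkyl or aryl imine, and that these two effects should set the height of the barrier. The forecaster pictured a smooth motion with a long forming bond at the saddle point. That distance was expected to lie between the near contact in the reactant and the short bond in the ring. The forecaster judged that the favourable energy change should keep the transition state from being late. It concluded that the slowed closure at the imine nitrogen would place the saddle point central.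

Now to the calculation: energies are given in electronic energy at ωB97M-V/def2-TZVP//B3LYP-D3(BJ)/def2-SVP in the gas phase and a barrier is counted from the reactant at its lowest located minimum, unless something else is named. The closure from open chain to ring comes out at a reaction energy of -14.0 kcal/mol at ωB97M-V/def2-TZVP//B3LYP-D3(BJ)/def2-SVP in the gas phase, in electronic energy, between the reactant and the product, each at its lowest located minimum. The path runs in one stage, through a saddle point with a single imaginary frequency of 153i cm-1.

How high is that saddle point? One set of structures, the saddle point and the minima on both sides as optimised at B3LYP-D3(BJ)/def2-SVP, gives a barrier in electronic energy above the reactant at its lowest located minimum in the gas phase of 8.9 kcal/mol at B3LYP-D3(BJ)/def2-SVP, 8.7 kcal/mol at B3LYP/6-31G(d), 10.1 kcal/mol at B3LYP-D3(BJ)/def2-TZVP, 8.8 kcal/mol at PBE0-D3(BJ)/def2-SVP and 10.9 kcal/mol at ωB97M-V/def2-TZVP. The blind forecast of 16.0 kcal/mol for the barrier in electronic energy above the reactant at its lowest located minimum at ωB97M-V/def2-TZVP//B3LYP-D3(BJ)/def2-SVP in the gas phase lies 5.1 kcal/mol over the calculated value.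

Turning to the forming bond, the optimised saddle point has N2-N1 at 2.10 Å at the transition state. The forecast of 2.08 Å for N2-N1 is 0.02 Å shorter than the calculated value and counts as a hit. The closed ring then carries N2-N1 at 1.36 Å at the product end of the path.

How far have the bonds travelled at the saddle point? For this question, by bond order is meant the Wiberg bond order in the IAO basis, by charge the IAO charge, at B3LYP-D3(BJ)/def2-SVP. The saddle point has N2-N1 with a bond order of 0.40 at the transition state and C5-C3 with a bond order of 1.28. Beside them stand N2-C5 with a bond order of 1.60 and N4-N1 with a bond order of 2.22. N2-N1 has made 30% of its change in bond order. The blind forecast that the transition state would be central does not hold: the saddle point is early.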